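The bonds stay. Every atom keeps its partners from start to end, and the last drawing repeats the first. I write down `n1c([c:8]([NH:5][C:7](=[O:1])[c:6]2[cH:3]cc([o:9]2)Cn2c(C)cc(C)n2)[cH:2]n1CC)C(N)=O`, molecule A, and then `[cH:11]1[c:15]([NH:10][C:14]([c:16]2cc3c(cc2Cl)nc(O)c(-c2cc(C)c(C)c(C)c2)c3OCC[C@H]2CCO2)=[O:13])nsn1`, molecule B. Each shows a rotation about the bond from carbon to nitrogen in an N-aryl amide. At the moving part I see the same set of atoms in both: a carbonyl carbon with its oxygen, a ring carbon on that carbonyl carbon, and a nitrogen holding one hydrogen and one ring carbon. The source of geometries and energies is OrbMol v2, a neural network potential. Now the differences. In molecule A, C7 hangs on C6 of a furan ring, and O9 of that ring is bonded to C6. N5 hangs on C8 of a pyrazole ring, whose neighbouring carbon carries a carboxamide group. In molecule B, C14 hangs on C16 of a benzene ring fused into a quinoline, with a chlorine on the ring carbon beside C16. N10 hangs on C15 of a thiadiazole ring, which holds a sulfur between its nitrogens.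

I take molecule A first. C8 and H5 of molecule A trade places: C8 is on the side of O1 in the form it leaves, H5 in the form it reaches. I follow the swing between those forms, angle by angle. The torsion angle O1-C7-N5-H5 of molecule A reads 65° at the saddle point, against about 180° in the form it leaves and about 15° in the form it reaches. In the form it leaves the dihedral angle O1-C7-N5-C8 of molecule A is about 0°, at the saddle point -65°, in the form it reaches about -160°. I try to picture the top of the path. At the saddle point both groups on N5 of molecule A lean toward O1, one on each face of the carbonyl plane. What happens to the bond that carries the motion? C7-N5 of molecule A goes from 1.36 Å in the form it leaves to 1.44 Å at the transition state and to 1.37 Å in the form it reaches. And what does the nitrogen do meanwhile? The sum of the three bond angles at N5 of molecule A goes from 360° in the form it leaves to about 340° at the saddle and to 360° in the form it reaches. How far does H5 stand from the furan oxygen at each stage? The contact H5···O9 of molecule A is 2.3 Å in the form it leaves, 3.4 Å in the transition structure and 3.8 Å in the form it reaches. I look at the neighbours now. A turn about C8-N5 of molecule A comes with the motion. At the saddle point the twist about C8-N5 (zero when flat) of molecule A comes to about 35°; it is about 0° in the form it leaves and about 20° in the form it reaches. At the saddle point the twist about C7-C6 (zero when flat) of molecule A comes to about 0°; it is about 0° in the form it leaves and about 20° in the form it reaches.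

Molecule B gets the same questions, in the same order. The side of O13 of molecule B is held by C15 in the form it leaves and by H10 in the form it reaches. The torsion angle O13-C14-N10-H10 of molecule B is about 175° in the form it leaves, 65° at the transition state and about 10° in the form it reaches. At the saddle point C15 and H10 of molecule B straddle the carbonyl plane and lean toward O13. In the form it leaves C14-N10 of molecule B is 1.38 Å, at the transition state 1.46 Å, in the form it reaches 1.38 Å. The total of the bond angles around N10 of molecule B reads about 340° at the transition state, against 360° in the form it leaves and 360° in the form it reaches. I add one extra length to my notes. At the transition state C14-C16 of molecule B comes to 1.48 Å; it is 1.50 Å in the form it leaves and 1.50 Å in the form it reaches. Then I turn to the rings. A turn about C16-C14 of molecule B comes with the motion. A turn about N10-C15 of molecule B comes with the motion. The departure from flat about N10-C15 of molecule B reads about 35° at the transition state, against about 0° in the form it leaves and about 30° in the form it reaches.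

Now the energies. Barriers start from the starting minimum, in gas-phase electronic energy. I read a saddle point 21.8 kcal/mol above the start for molecule A and a barrier of 15.0 kcal/mol for molecule B. One starting conformer of each molecule was followed. Then I go to the end points. The step of molecule A ends 10.1 kcal/mol above its start. The step of molecule B ends 2.3 kcal/mol above its start. I also write down a return barrier of molecule A of 11.7 kcal/mol and a return barrier of molecule B of 12.7 kcal/mol. Which of the two climbs higher? From molecule B to molecule A the barrier goes up by 6.8 kcal/mol. I stop myself here. These are different molecules, so a gap in barrier need not come from the axis alone. I also note where the energies come from. OrbMol v2 was trained to match ωB97M-V in def2-TZVPD. One limit remains on my page. A single transition state was located in each molecule, and more may exist.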